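`[H]/N=[C:6]([N:3]=[C:8]=O)\[C:4](C)=N\[H]`

Start with the drawing and look at what sits on the reacting atoms: C4 carries a methyl group and an imine nitrogen, its neighbour C6 carries a second imine nitrogen, and N3 on C6 is the nitrogen of an isocyanate group whose central carbon is C8. The step as drawn is `[H]/N=[C:6]([N:3]=[C:8]=O)\[C:4](C)=N\[H]>>[H]/N=[C:4](\C)[C:8](=O)[N:3]=[C:6]=N`. A carbon-carbon bond forms, a carbon-carbon bond breaks, a carbon-nitrogen single bond becomes a double bond and a carbon-nitrogen double bond becomes a single bond: this step and the other members of its class, steps that start from one molecule, taken from two public data sets and computed anew, share this pattern of bonds. In the steps of one class the same bonds change and the same ones share an atom; the members have at most 10 non-hydrogen atoms.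

What is the starting molecule, then? It is one open-chain molecule with two imine carbons joined by C6-C4, and the isocyanate group is attached to C6 through N3. Which carbon-carbon bonds are involved? C6-C4 breaks and C4-C8 forms, so C4 exchanges C6 for the isocyanate carbon as its partner. And what happens at N3, which stands between C6 and C8? C6-N3 rises to a double bond, and N3-C8 drops to a single bond. Where are the four reacting atoms at the saddle point? There C4, C6, N3 and C8 form a ring of four atoms.

What is new in the product? C8 is now a carbonyl carbon bearing C4 and N3, and C6 bears two double bonds, one to N3 and one to its imine nitrogen, which makes a carbodiimide unit. C4 has C8 as its new carbon neighbour.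

One level throughout, B3LYP-D3(BJ)/def2-SVP, geometries and harmonic frequencies included; 298.15 K, an ideal gas at 1 atm; in this class one molecule passes through the saddle point; each barrier is taken from the minimum at the reactant end of the path. To the electronic barrier are added the changes in zero-point energy and thermal enthalpy and the entropy term, which is minus the temperature times the change in entropy. This step's barrier is 70.4 kcal/mol in electronic energy and 68.1 kcal/mol in free energy: a correction of -2.3 kcal/mol. Among 139 steps of this class the correction runs from -4.0 kcal/mol to -0.6 kcal/mol in four cases of five, with -2.2 kcal/mol as its median; the step told here lies inside that range. With only the electronic barrier of a further step in hand: take off 2.2 kcal/mol, keep 1.8 kcal/mol as margin; at least four of five counted steps lay inside. Applied here the rule yields 68.2 kcal/mol, the calculation 68.1 kcal/mol; that leaves 0.1 kcal/mol, which is inside the margin.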